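`[Cl:5][c:3]1ccnc2ccc(C#Cc3c(cccc3F)F)cc12.c1(F)cc[c:4](cc1)[O-:6]`

One bond has to be made and one has to be broken, C3-O6 and C3-Cl5, in the reaction `[Cl:5][c:3]1ccnc2ccc(C#Cc3c(cccc3F)F)cc12.c1(F)cc[c:4](cc1)[O-:6]>>c1(F)c(C#Cc2ccc3c([c:3]([O:6][c:4]4ccc(F)cc4)ccn3)c2)c(F)ccc1.[Cl-:5]`. The drawing shows an attack of an anion on an aromatic carbon that carries a halogen. On the substrate, C3 is a ring carbon that carries Cl5. One of its neighbours is a ring-fusion carbon, and two ring carbons lie between C3 and the ring nitrogen. The other ring of the fused pair bears a carbon-carbon triple bond, and at the far side of that triple bond stands a benzene ring with a fluorine on each carbon next to the point of attachment. On the 4-fluorophenoxide, O6 carries the negative charge and is bonded to C4, and a fluorine sits on the ring carbon opposite C4. In the product, O6 links C3 and C4, and Cl5 stands alone as chloride.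

How close does O6 get to C3 in the transition state, and how much has C3-Cl5 stretched there? The computation returns C3-Cl5 at 1.73 Å at the reactant end, and C3-O6 at 1.91 Å and C3-Cl5 at 1.77 Å in the transition structure. For comparison, the optimised structures have C3-O6 measuring 1.36 Å at the path's product end.

How much bonding do those distances stand for? Here GFN2-xTB yielded both the charges and the Wiberg bond orders. The calculation returns a C3-O6 bond order of 0.36 at the saddle point and a C3-Cl5 bond order of 0.92. And what of C4-O6, the link between O6 and its own ring? The computed structure shows a C4-O6 bond order of 1.24.

Which partner gives electrons? The 4-fluorophenoxide has given up charge at the saddle point, and the substrate has taken up charge at the transition state.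

What is the barrier, and where does the step finish? For these questions, gas-phase free energy (low modes treated after Grimme, 298 K, 1 atm) is meant, measured from the partners' complex, if nothing else is said. OrbMol v2 (a neural network potential) supplied geometries and energies. The calculation gives a barrier of 8.2 kcal/mol. The step comes out with a -18.9 kcal/mol reaction energy from one end of the path to the other, the products staying together as one complex. The barrier comes from a single initial conformer. The potential imitates ωB97M-V with def2-TZVPD. To match DFT on like steps, the energy of the saddle point was lowered by three tenths of a kcal/mol.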